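`N#CC/[CH:9]=[CH:1]/[CH2:4][O:5][CH:7]=[CH2:2]`

The group on C9 is the single change between `[CH2:2]=[CH:7][O:5][CH2:4]/[CH:1]=[CH:9]/CC#N` and `[CH2:2]=[CH:7][O:5][CH2:4]/[CH:1]=[CH:9]/Oc1ccccc1`: a cyanomethyl group in one, a phenoxy group in the other. The cyanomethyl group is attached to C9 through a carbon atom, the phenoxy group through an oxygen atom. In both molecules, O5 joins a vinyl unit, C7 and C2, to a three-carbon chain, C4, C1 and C9.

The reaction, written out for the cyanomethyl member, is `N#CC/[CH:9]=[CH:1]/[CH2:4][O:5][CH:7]=[CH2:2]>>N#CC[C@H:9]([CH2:2][CH:7]=[O:5])[CH:1]=[CH2:4]`. C2-C9 forms and O5-C4 breaks. C7-O5 rises to a double bond, C4-C1 rises to a double bond, C2-C7 drops to a single bond and C1-C9 drops to a single bond. The reacting atoms form a ring of six atoms at the transition state, a boat in both members. C9 gains a bond, and the varied group stands directly on it. What does the swap do to the barrier, and what does it do to the bond that forms and the bond that breaks?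

How high is the barrier? The level is ωB97M-V/def2-TZVP//B3LYP-D3(BJ)/def2-SVP in the gas phase and the energies are given in electronic energy, unless something else is named; a barrier is counted from the reactant at its lowest located minimum. In the calculation, going from the cyanomethyl member to the phenoxy member lowers the barrier in electronic energy above the reactant at its lowest located minimum at ωB97M-V/def2-TZVP//B3LYP-D3(BJ)/def2-SVP in the gas phase by 2.2 kcal/mol, from 38.0 kcal/mol to 35.8 kcal/mol.

Now the two transition states, bond by bond. The varied group sits on C9, and the bond that forms at that atom is C2-C9. How long is this bond at the saddle point? In the optimised structures, C2-C9 at the transition state of the cyanomethyl member, 2.40 Å, is shorter than that bond at the transition state of the phenoxy member, 2.49 Å.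

The breaking bond O5-C4 starts at C4, two bonds along the chain from C9. How far has it stretched? Here, O5-C4 at the transition state of the phenoxy member, 2.06 Å, is longer than that bond at the transition state of the cyanomethyl member, 1.97 Å.

How far has each of the two bonds come in its change? Bond orders are Wiberg bond orders in the IAO basis, at B3LYP-D3(BJ)/def2-SVP. At the transition state of the cyanomethyl member, O5-C4 is further along than C2-C9, and at the transition state of the phenoxy member, C2-C9 is less advanced than O5-C4.

What of the two bonds as a pair? The mean share of their change in bond order that the two forming and breaking bonds have made at the transition state of the cyanomethyl member, 45%, and that at the transition state of the phenoxy member, 46%, are about the same.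

How evenly do they change? The synchronicity at the transition state of the phenoxy member, 0.58, is smaller than that at the transition state of the cyanomethyl member, 0.68.

Where on the path does the saddle point lie? The transition state is central in both members.

Where does the step end? Each product, `[CH2:4]=[CH:1][C@H:9](CC#N)[CH2:2][CH:7]=[O:5]` and `[CH2:4]=[CH:1][C@H:9]([CH2:2][CH:7]=[O:5])Oc1ccccc1`, carries on C9 the varied group, the new link through C2 to the aldehyde carbon C7, and a vinyl group made of C1 and C4. For the step as a whole, the reaction energy in electronic energy between the separate, relaxed molecules of the two sides at ωB97M-V/def2-TZVP//B3LYP-D3(BJ)/def2-SVP in the gas phase for the cyanomethyl member, -18.1 kcal/mol, is lower than that for the phenoxy member, -16.8 kcal/mol.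

Back at the barriers, the barrier in electronic energy above the reactant at its lowest located minimum at B3LYP-D3(BJ)/def2-SVP in the gas phase for the phenoxy member, 29.4 kcal/mol, is lower than that for the cyanomethyl member, 32.0 kcal/mol.

Does the O5-C4 distance at the transition state go along with the barrier here?

In this pair the lower barrier in electronic energy above the reactant at its lowest located minimum at ωB97M-V/def2-TZVP//B3LYP-D3(BJ)/def2-SVP in the gas phase goes with the longer O5-C4 distance at the transition state.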